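Start with what you can read straight off the drawing, `C/[C:9](=[CH:8]/[C:2](=[O:3])C(F)(F)F)[O:1][C:6](=O)c1cccc(Cl)c1`. A methyl group sits on C9 and a trifluoromethyl group sits on C2, with C8 and its one hydrogen between them. O1 joins C9 to C6, the carbon of the ester group, and O3 is the ketone oxygen on C2.

What has to happen? O3-C6 forms and O1-C6 breaks. As drawn, C2-C8 rises to a double bond and C8-C9 drops to a single bond, while C9-O1 rises to a double bond and O3-C2 drops to a single bond.

What is changed between the two members? The ring on C6 is 3-chlorophenyl in the one you have just seen and 2-fluorophenyl in `C/[C:9](=[CH:8]/[C:2](=[O:3])C(F)(F)F)[O:1][C:6](=O)c1ccccc1F`. That group stands directly on C6, the atom at which O3-C6 forms and O1-C6 breaks.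

What would you expect from that? The forecaster reasoned that both halogens would pull on the ring and make C6 more electrophilic. The forecaster thought that the ortho fluorine would pull harder than the meta chlorine. It expected that fluorine also to twist the ring slightly away from the carbonyl, and that twist should weaken the conjugation in the reactant ester. The forecaster expected the 2-fluorophenyl member to have the lower barrier, and it guessed a size for the gap.

Unless something else is named, an energy here is an electronic energy at ωB97M-V/def2-TZVP on geometries from B3LYP-D3(BJ)/def2-SVP in the gas phase, and a barrier is counted from the reactant at its lowest located minimum. As to the order of the two barriers, the blind forecast that the 2-fluorophenyl member would have the lower barrier holds: the barrier in electronic energy above the reactant at its lowest located minimum at ωB97M-V/def2-TZVP//B3LYP-D3(BJ)/def2-SVP in the gas phase for the 2-fluorophenyl member, 16.2 kcal/mol, is lower than that for the 3-chlorophenyl member, 17.8 kcal/mol. The blind forecast of 1.2 kcal/mol for the gap by which the 2-fluorophenyl member would lie below the other, both barriers taken in electronic energy above the reactant at its lowest located minimum at ωB97M-V/def2-TZVP//B3LYP-D3(BJ)/def2-SVP in the gas phase, came out 0.4 kcal/mol too small, which counts as a hit.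

Do you want that as one difference between the members? The barrier in electronic energy above the reactant at its lowest located minimum at ωB97M-V/def2-TZVP//B3LYP-D3(BJ)/def2-SVP in the gas phase of the 3-chlorophenyl member lies 1.6 kcal/mol above that of the 2-fluorophenyl member.

Now open up each transition state. The ring hangs on C6, the carbon that O3-C6 and O1-C6 share, so take those two bonds in each member. What do you see with the 2-fluorophenyl ring? In the optimised structure, O3-C6 at the transition state of the 2-fluorophenyl member, 1.76 Å, and O1-C6, 1.77 Å, are about the same. And with the 3-chlorophenyl ring? In the computed saddle point, O3-C6 at the transition state of the 3-chlorophenyl member, 1.78 Å, and O1-C6, 1.78 Å, are about the same.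

You will also ask how far each bond has come. The bond orders are of Wiberg's kind, in the IAO basis, at B3LYP-D3(BJ)/def2-SVP. Setting the members side by side, the two members are about the same in the O3-C6 distance, the O1-C6 distance, the share of its change in bond order that O3-C6 has made and the share of its change in bond order that O1-C6 has made, all at the transition state.

Where on the path does the saddle point stand? The transition state is central in both members.

And where does the step end? For that, the calculation finds that the reaction energy in electronic energy between the separate, relaxed molecules of the two sides at ωB97M-V/def2-TZVP//B3LYP-D3(BJ)/def2-SVP in the gas phase for the 2-fluorophenyl member, 0.3 kcal/mol, and that for the 3-chlorophenyl member, 0.1 kcal/mol, are about the same.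

One more look at the barriers, this time with the method that produced the geometries. Here the calculation has it that the barrier in electronic energy above the reactant at its lowest located minimum at B3LYP-D3(BJ)/def2-SVP in the gas phase for the 2-fluorophenyl member, 13.8 kcal/mol, is lower than that for the 3-chlorophenyl member, 15.8 kcal/mol.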